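`[OH+]=C(/[CH:9]=[CH:1]/F)/[CH:4]=[CH:6]/C(F)(F)F`

Fluorine on C1, a trifluoromethyl group on C6: those are the two substituents at the reacting ends of `[OH+]=C(/[CH:9]=[CH:1]/F)/[CH:4]=[CH:6]/C(F)(F)F>>OC1=[CH:4][C@@H:6](C(F)(F)F)[C@H:1](F)[CH+:9]1`. Each of those two carbons also carries one hydrogen. Note to self, read the left side slowly. It is a single cation, with the positive charge drawn on an oxygen that bears a hydrogen. That oxygen is double-bonded to a central carbon, which has no label in the drawing. Two arms leave the central carbon. One runs through C9 to C1, those two joined by a double bond, with fluorine at the outer end. The other runs through C4 to C6, again joined by a double bond, with the trifluoromethyl group at the outer end. C9 and C4 are the neighbours of the reacting ends, and each bears a plain hydrogen. The arms share the central carbon, so joining their outer ends closes a ring.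

As drawn, from left to right, this step is a Nazarov cyclisation.

Now the bookkeeping. One bond forms: the new bond is C1-C6, between the carbon with fluorine and the carbon with the trifluoromethyl group. C1-C9 drops to a single bond. C4-C6 drops to a single bond. No atom enters or leaves, and the product carries the same single positive charge.

The product has a five-membered ring, all of carbon. Going round it from the central carbon: C4, C6, C1, C9, then back to the central carbon. The central carbon now bears a hydroxyl group and is double-bonded to C4. The formal positive charge is drawn on C9, which keeps its hydrogen and stands in the ring between C1 and the central carbon. Fluorine and the trifluoromethyl group end up on adjacent ring carbons, C1 and C6, and the drawing specifies the configuration at both. So, around the ring: the carbon with fluorine has the charged C9 beside it, and the carbon with the trifluoromethyl group has C4 beside it.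

At B3LYP-D3(BJ)/def2-SVP in the gas phase: electronic energies, counted from the minimum at the reactant end of the path; a bond's progress is the share made of its change in Wiberg bond order between the path's two ends. The barrier comes to 21.7 kcal/mol, the reaction energy to +10.5 kcal/mol. The saddle point in numbers: C1-C6 2.02 Å (bond order 0.45). 47%: so far the forming bond has come at the saddle point; over 48 steps of the class, computed alike, the median is 43%, and the middle eight tenths run from 32% to 51%: this step lies inside that span. Up to a reaction energy of -4.2 kcal/mol, their median, these steps make up the half with the lower reaction energies, with saddle points at a median of 36%; the other half at 48%: in this class the bonds have come less far at the saddle points of the steps with the lower reaction energies; this step is of the half with the higher reaction energies. Beside two other classes computed alike, from the most downhill on, each with its median reaction energy and the median of how far the bonds have come at its saddle points: a 1,3-dipolar cycloaddition of an azomethine imine to an alkyne, 57 steps: -58.7 kcal/mol, 24%; a 1,3-dipolar cycloaddition of an azimine to an alkene, 183 steps: -29.1 kcal/mol, 39%; this step's class, 48 steps: -4.2 kcal/mol, 43%. A next step of this step's class has 11 points to allow for around the class's median: eight of ten or more of its steps keep within that; less far the lower that next step's reaction energy.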